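Let us start with what the forecaster could see, and what stayed hidden. It had the two drawn structures, the list of bonds that change, the method and the medium. It had no number from the calculation.

On the board we have the reactant `OC[C@H:7]1CC[O:6][CH2:1]1`, a five-membered ring of four carbons and O6, with a hydroxymethyl group on C7. C1 is the ring carbon that sits between O6 and C7, and it carries H1. The product is `OC[CH2:7]CC[O+:6]=[CH-:1]`, an open chain. Reading one drawing against the other, we see that C7-C1 breaks and the ring opens. C1-H1 breaks, and C7-H1 forms. C1 stays attached to O6 alone among the heavy atoms, and the drawing gives it a negative formal charge next to a positive one on O6. The three reacting atoms, C1, H1 and C7, make a ring of three at the saddle point.

Now the reasoning. The forecaster reasoned that a strong carbon-carbon bond would have to be given up. It reasoned that the divalent carbon left at C1 would be supported only by the lone pair of the neighbouring oxygen. The product should therefore lie very high above the closed ring, in the forecaster's view. It expected the opening of the ring to give back only a small amount of energy. The forecaster thought the geometry would be awkward as well, since the hydrogen would have to cross between two carbons that are moving apart. From all this it expected a very costly climb. The forecaster argued that a product so high in energy should pull the transition state toward itself, so it expected a late one. It pictured C1-H1 as already stretched, and it expected H1 to be on its way to C7 without a normal bond length there yet.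

So what does the calculation give? We begin with geometry. At the start we have C1-H1 at 1.10 Å at the reactant end of the path and C7-C1 at 1.55 Å. The saddle point shows lengths of 1.34 Å for C7-H1 and 1.28 Å for C1-H1 and 2.25 Å for C7-C1 at the transition state. It carries a single imaginary frequency of 983i cm-1, and the path runs in one stage.

To ask how far the bonds have come we need a convention: the charges are IAO charges and the bond orders are of Wiberg's kind, in the IAO basis. With that in hand, C7-H1 has made 43% of its change in bond order at the transition state, and C1-H1 has made 45% of its change in bond order. For the ring bond, C7-C1 has made 53% of its change in bond order. Over the set, the three forming and breaking bonds have made 47% of their change in bond order on average, and the calculation gives a synchronicity of 0.93 at the transition state. The bond to oxygen shows a bond order of 1.21 for O6-C1 at the transition state.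

Now we need energies, and again a convention comes with them: energies are given in electronic energy at B3LYP-D3(BJ)/def2-SVP in the gas phase, unless something else is named, and a barrier is counted from the minimum at the reactant end of the path. The calculation gives an 81.1 kcal/mol barrier in electronic energy above the minimum at the reactant end of the path at B3LYP-D3(BJ)/def2-SVP in the gas phase. For the whole step it gives a reaction energy of 64.3 kcal/mol in electronic energy between the minima at the two ends of the path at B3LYP-D3(BJ)/def2-SVP in the gas phase.

We can now go through the guesses one at a time. On the height of the climb, the blind forecast of 78.0 kcal/mol for the barrier in electronic energy above the minimum at the reactant end of the path at B3LYP-D3(BJ)/def2-SVP in the gas phase came out 3.1 kcal/mol too low. On where the saddle point sits along the path, the blind forecast that the transition state would be late does not hold: this is a central transition state. For the new bond to hydrogen, the blind forecast of 1.45 Å for C7-H1 at the transition state came out 0.11 Å too long, which counts as a hit. For the old bond to hydrogen, the forecast of 1.30 Å for C1-H1 came out 0.02 Å too long, which counts as a hit.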